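On seeing `CC(=O)[C:6](C)=[N+:9]=[N-:3].CC(C)[C:4]#[C:2]C>>CC(=O)[C@@:6]1(C)[N:9]=[N:3][C:4](C(C)C)=[C:2]1C`, the thought that comes at once is of a ring closing through two new bonds. The ring as drawn has five atoms, C6, N9, N3, C4 and C2, with C6-C2 and N3-C4 as its new bonds. As drawn, from left to right, this step is a 1,3-dipolar cycloaddition of a diazo compound to an alkyne. Partner A is `CC(=O)[C:6](C)=[N+:9]=[N-:3]`, which bears N3, C6 and N9, and partner B is `C[C:2]#[C:4]C(C)C`, which bears C2 and C4. C6 carries a methyl group and an acetyl group, C2 a methyl group and C4 an isopropyl group.

How high should the climb be? The forecaster reasoned that the acetyl group would draw electron density out of the diazo group. That should make partner A less reactive toward an alkyne without activating groups. The forecaster judged that partner B would be only modestly electron-rich, so the frontier orbital match should be mediocre. The groups on C6, C2 and C4 were expected to stand in the way of the approach. The forecaster concluded that these factors would push the barrier up.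

And the two forming bonds? The forecaster reasoned that the diazo carbon C6 would be the nucleophilic end of the group and would lead the attack. C6-C2 was expected to be the shorter bond at the transition state. N3-C4 was expected to be the longer one, since it would form at the carbon bearing the isopropyl group.

Where on the path should the transition state sit? The forecaster reasoned that two new sigma bonds gained from a triple bond would make the step strongly exothermic. It concluded that the transition state would lie on the reactant side and be early. Both forming bonds should be long there relative to their product values.

The calculation now takes over. The level is ωB97M-V/def2-TZVP//B3LYP-D3(BJ)/def2-SVP in the gas phase, the energies are given in electronic energy and a barrier is counted from the separated molecules, unless something else is named. Between the two partners, the gap from the HOMO of partner B to the LUMO of partner A at B3LYP-D3(BJ)/def2-SVP, 4.8 eV, is smaller than the gap from the HOMO of partner A to the LUMO of partner B at B3LYP-D3(BJ)/def2-SVP, 7.7 eV. How high is the barrier? Level after level on the same structures (the saddle point and the minima on both sides, from B3LYP-D3(BJ)/def2-SVP), the barrier in electronic energy above the separated molecules in the gas phase reads 13.9 kcal/mol at B3LYP-D3(BJ)/def2-SVP, 17.4 kcal/mol at B3LYP-D3(BJ)/def2-TZVP, 20.2 kcal/mol at M06-2X/def2-TZVP, 16.6 kcal/mol at PBE0-D3(BJ)/def2-TZVP and 17.8 kcal/mol at ωB97M-V/def2-TZVP. The blind forecast of 24.0 kcal/mol for the barrier in electronic energy above the separated molecules at ωB97M-V/def2-TZVP//B3LYP-D3(BJ)/def2-SVP in the gas phase proved 6.2 kcal/mol too high. Over the whole step the calculation has a reaction energy of -50.9 kcal/mol between the separate, relaxed molecules of the two sides, in electronic energy at ωB97M-V/def2-TZVP//B3LYP-D3(BJ)/def2-SVP in the gas phase.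

Next, the geometry of the saddle point. The optimised structure has a single imaginary frequency of 435i cm-1. C6-C2 makes up 55% of the stretching of the two forming bonds in the imaginary mode, and N3-C4 makes up 45% of the stretching of the two forming bonds in the imaginary mode. The path has a single stage. For the bond from C6 to C2, the calculation sets a C6-C2 distance of 1.51 Å at the product end of the path beside a C6-C2 distance of 2.32 Å at the transition state. The forecast of 2.25 Å for C6-C2 proved 0.07 Å too short, which counts as a hit. For the bond from N3 to C4, the pair is an N3-C4 distance of 1.43 Å at the product end of the path and an N3-C4 distance of 2.18 Å at the transition state. The forecast of 2.50 Å for N3-C4 proved 0.32 Å too long.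

By bond order is meant the Wiberg bond order in the IAO basis, by charge the IAO charge, at B3LYP-D3(BJ)/def2-SVP. What of the bonds of the diazo chain and the triple bond? The calculation has a C6-N9 bond order of 1.23 at the transition state, a C2-C4 bond order of 2.45 and an N9-N3 bond order of 2.25. Between the partners the charge stands at a net charge of 0.02 e on partner A at the transition state and a net charge of -0.02 e on partner B at the transition state.

How far have the forming bonds come? The bond order of C6-C2 at the transition state, 0.26, and that of N3-C4, 0.31, are about the same. C6-C2 has made 27% of its change in bond order at the transition state, and N3-C4 has made 28% of its change in bond order. The blind forecast that the transition state would be early holds: this is an early transition state.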